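`C[C:8]([CH:9]=[CH2:2])=[CH2:5].N#C/[CH:4]=[CH:7]/Cl`

What happens to the barrier and the transition state of the cycloaddition with the alkene `N#C/C=C/Cl` when the methyl group on C8 of the diene is replaced by an acetoxy group?

Both reactions keep the same alkene, `N#C/[CH:4]=[CH:7]/Cl`, with the cyano group on C4 and the chlorine on C7, and the same diene chain of C5, C8, C9 and C2. In both, C2-C7 and C5-C4 form in the same step, and a ring of six atoms closes in the product. C8-C5, C2-C9 and C7-C4 each drop to a single bond, and C9-C8 rises to a double bond.

Only the group on C8 differs: `[CH2:2]=[CH:9][C:8](=[CH2:5])C` carries the methyl group and `[CH2:2]=[CH:9][C:8](=[CH2:5])OC(C)=O` the acetoxy group. The new bonds end on C5 and C2. C8 is the direct neighbour of C5, with C9 between C8 and C2. The group therefore stands on an inner diene carbon, next to an atom that takes on a new bond.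

Three questions are open. How high is the barrier in each member? How long is each new bond at the transition state? Where does each reaction end?

For the energies, unless something else is named, an energy here is an electronic energy at ωB97M-V/def2-TZVP on geometries from B3LYP-D3(BJ)/def2-SVP in the gas phase, and a barrier is counted from the separated molecules. In the calculation, from the methyl member to the acetoxy member the barrier in electronic energy above the separated molecules at ωB97M-V/def2-TZVP//B3LYP-D3(BJ)/def2-SVP in the gas phase goes down by 2.2 kcal/mol, from 20.6 kcal/mol to 18.4 kcal/mol.

Take C5-C4 now, the new bond on the neighbour of C8. The optimised structures show C5-C4 at 2.38 Å at the transition state of the methyl member and C5-C4 at 2.35 Å at the transition state of the acetoxy member.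

Then comes C2-C7, at the other end of the diene, set beside C5-C4 within each member. Here C5-C4 at the transition state of the methyl member, 2.38 Å, is longer than C2-C7, 2.14 Å, and C2-C7 at the transition state of the acetoxy member, 2.16 Å, is shorter than C5-C4, 2.35 Å.

How far have the bonds come? For this question, bond orders are Wiberg bond orders in the IAO basis, at B3LYP-D3(BJ)/def2-SVP. Side by side, the two members are about the same in the C2-C7 distance, the share of its change in bond order that C2-C7 has made and the share of its change in bond order that C5-C4 has made, all at the transition state. On the reaction path, the transition state is early in both members.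

The step ends in the products `CC1=CC[C@H](Cl)[C@@H](C#N)C1` and `CC(=O)OC1=CC[C@H](Cl)[C@@H](C#N)C1`. For these two ends, the reaction energy in electronic energy between the separate, relaxed molecules of the two sides at ωB97M-V/def2-TZVP//B3LYP-D3(BJ)/def2-SVP in the gas phase for the methyl member, -50.3 kcal/mol, and that for the acetoxy member, -51.1 kcal/mol, are about the same.

One more comparison of the two barriers remains, taken on the geometries alone: the barrier in electronic energy above the separated molecules at B3LYP-D3(BJ)/def2-SVP in the gas phase for the acetoxy member, 12.5 kcal/mol, is lower than that for the methyl member, 14.1 kcal/mol.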